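Start with the groups, and read them off the step as drawn: `CC(C)/[CH:3]=[S+:8]/[O-:1].CC[C:9]#[CH:6]>>CC[C:9]1=[CH:6][O:1][S:8][C@H:3]1C(C)C`. C3 carries the isopropyl group and one hydrogen, and it is double-bonded to S8. S8 holds O1, with a formal positive charge on S8 and a formal negative charge on O1. On the alkyne, C9 carries the ethyl group and C6 carries the terminal hydrogen.

The step drawn here, read from left to right, is a 1,3-dipolar cycloaddition of a sulfine (a thiocarbonyl oxide) to an alkyne.

Which bonds must change? C3-C9 forms and O1-C6 forms, so a ring of five atoms closes in the product: C3, C9, C6, O1 and S8. C3-S8 drops to a single bond. C9-C6, a triple bond as drawn, is a double bond in the product. At the saddle point, the reacting atoms form a ring of five atoms.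

So two questions are open for you. How high is the barrier, and how far does that number differ from level to level?

The level is B3LYP-D3(BJ)/def2-SVP in the gas phase and the energies are given in electronic energy, unless something else is named; a barrier is counted from the separated molecules. The saddle point and the minima on both sides were optimised at B3LYP-D3(BJ)/def2-SVP, and every other level you meet here is a single point on those structures.

Your starting value is a barrier of 12.8 kcal/mol in electronic energy above the separated molecules at B3LYP-D3(BJ)/def2-SVP in the gas phase. The step as a whole comes with a -64.6 kcal/mol reaction energy in electronic energy between the separate, relaxed molecules of the two sides at B3LYP-D3(BJ)/def2-SVP in the gas phase.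

What does B3LYP/def2-SVP make of the same structures? You get a barrier of 21.1 kcal/mol in electronic energy above the separated molecules at B3LYP/def2-SVP//B3LYP-D3(BJ)/def2-SVP in the gas phase. For the step as a whole, the calculation has a -55.6 kcal/mol reaction energy in electronic energy between the separate, relaxed molecules of the two sides at B3LYP/def2-SVP//B3LYP-D3(BJ)/def2-SVP in the gas phase. Set against B3LYP-D3(BJ)/def2-SVP, B3LYP/def2-SVP//B3LYP-D3(BJ)/def2-SVP raises the barrier, counted from the separated molecules, by 8.3 kcal/mol, both in electronic energy in the gas phase.

What about B3LYP/6-31G(d), where the basis set is a different one? Here you find a barrier of 21.2 kcal/mol in electronic energy above the separated molecules at B3LYP/6-31G(d)//B3LYP-D3(BJ)/def2-SVP in the gas phase. Beside it stands a -54.1 kcal/mol reaction energy in electronic energy between the separate, relaxed molecules of the two sides at B3LYP/6-31G(d)//B3LYP-D3(BJ)/def2-SVP in the gas phase. Set against B3LYP-D3(BJ)/def2-SVP, B3LYP/6-31G(d)//B3LYP-D3(BJ)/def2-SVP raises the barrier, counted from the separated molecules, by 8.4 kcal/mol, both in electronic energy in the gas phase.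

Which values belong to M06-2X/6-31G(d)? The barrier entry is a barrier of 16.1 kcal/mol in electronic energy above the separated molecules at M06-2X/6-31G(d)//B3LYP-D3(BJ)/def2-SVP in the gas phase. With it comes a -68.3 kcal/mol reaction energy in electronic energy between the separate, relaxed molecules of the two sides at M06-2X/6-31G(d)//B3LYP-D3(BJ)/def2-SVP in the gas phase. Set against B3LYP-D3(BJ)/def2-SVP, M06-2X/6-31G(d)//B3LYP-D3(BJ)/def2-SVP raises the barrier, counted from the separated molecules, by 3.3 kcal/mol, both in electronic energy in the gas phase.

Which values come with PBE0-D3(BJ)/def2-SVP? The calculation arrives at a barrier of 12.4 kcal/mol in electronic energy above the separated molecules at PBE0-D3(BJ)/def2-SVP//B3LYP-D3(BJ)/def2-SVP in the gas phase. Its partner for the whole step is a -72.0 kcal/mol reaction energy in electronic energy between the separate, relaxed molecules of the two sides at PBE0-D3(BJ)/def2-SVP//B3LYP-D3(BJ)/def2-SVP in the gas phase. Set against B3LYP-D3(BJ)/def2-SVP, PBE0-D3(BJ)/def2-SVP//B3LYP-D3(BJ)/def2-SVP moves the barrier, counted from the separated molecules, by 0.4 kcal/mol, which counts as about the same, both in electronic energy in the gas phase.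

And PBE0-D3(BJ)/def2-TZVP, the last one? Here you read a barrier of 20.0 kcal/mol in electronic energy above the separated molecules at PBE0-D3(BJ)/def2-TZVP//B3LYP-D3(BJ)/def2-SVP in the gas phase. For the whole step, you have a -53.8 kcal/mol reaction energy in electronic energy between the separate, relaxed molecules of the two sides at PBE0-D3(BJ)/def2-TZVP//B3LYP-D3(BJ)/def2-SVP in the gas phase. Set against B3LYP-D3(BJ)/def2-SVP, PBE0-D3(BJ)/def2-TZVP//B3LYP-D3(BJ)/def2-SVP raises the barrier, counted from the separated molecules, by 7.2 kcal/mol, both in electronic energy in the gas phase. Outside that comparison, ωB97M-V/def2-TZVP, which benchmarks usually find more accurate, gives this step a barrier of 23.5 kcal/mol and a reaction energy of -51.4 kcal/mol on the same geometries.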